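`N#C/[CH:1]=[CH:7]\[CH:3]=[CH2:4].FC(F)(F)[CH:9]=[O:5]`

Bonds to make and break: C1-C9 forms, C4-O5 forms, C7-C3 rises to a double bond, C1-C7 drops to a single bond, C3-C4 drops to a single bond, and C9-O5 drops to a single bond. So two bonds form and none breaks as drawn; the other four labels are changes of bond order inside the two molecules.

Who is who. The four-carbon partner is the diene `N#C/[CH:1]=[CH:7]\[CH:3]=[CH2:4]`. Walk along its chain: C4 is the methylene end, then come C3 and C7, and C1 is the far end, carrying the cyano group. C3, C7 and C1 each have one hydrogen. The double bond at C1 is drawn cis, with the cyano group and the vinyl part on the same side of it.

The other partner is trifluoroacetaldehyde, `FC(F)(F)[CH:9]=[O:5]`. C9 is the carbonyl carbon, with one hydrogen and the trifluoromethyl group on it, and O5 is the carbonyl oxygen.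

Note for later: both substituents sit directly on reacting atoms, the cyano group on C1 and the trifluoromethyl group on C9. C4 has hydrogens alone, and O5 has no substituent at all.

Product: `N#C[C@H:1]1[CH:7]=[CH:3][CH2:4][O:5][C@H:9]1C(F)(F)F`, a dihydropyran, which is a six-membered ring with one oxygen in it. Ring order: C1, C7, C3, C4, O5, C9, and back to C1. The one ring double bond lies between C7 and C3. C4 is still a methylene, now sitting between C3 and the ring oxygen. C9 sits between O5 and C1 and keeps its hydrogen and the trifluoromethyl group. C1 sits between C9 and C7 and keeps its hydrogen and the cyano group. The two groups therefore end up on neighbouring ring carbons, each of which is a stereocentre, and the product is drawn as one defined stereoisomer.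

A card of this reaction's class is counted over 36 reactions that we have computed ourselves, each with a path that joins its two ends; each is, as drawn, a hetero-Diels-Alder reaction of a diene with a heterodienophile; all of them are computed here along the path that takes the exo approach, and pair butadiene or a 1-substituted open-chain diene with an aliphatic aldehyde. Energies are electronic energies at ωB97M-V/def2-TZVP//B3LYP-D3(BJ)/def2-SVP in the gas phase; a barrier counts from the separated molecules. The card's barriers have a median of 27.4 kcal/mol; eight of ten lie between 21.1 kcal/mol and 30.8 kcal/mol. Tried on its own members, each left out in turn, the median of the others misses the calculated barrier by 2.8 kcal/mol on the mean; 50% of these estimates lie within two kcal/mol. For this reaction the estimate, the median of the other members, is 27.5 kcal/mol. The barrier from the calculation itself is 26.6 kcal/mol. Against the card's middle eight tenths this barrier lies inside the span. The estimate came out 0.9 kcal/mol too high, a miss smaller than the card's mean error of 2.8 kcal/mol. At the saddle point, for C1-C9 eight of ten of the card's reactions have 2.00 Å to 2.19 Å, the card estimates 2.08 Å, and the calculation gives 2.15 Å; for C4-O5 eight of ten of the card's reactions have 1.87 Å to 2.05 Å, the card estimates 1.97 Å, and the calculation gives 2.01 Å. Judged by how far the bond changes have come, the transition state is early.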